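Which groups sit at the reacting atoms of `[CH:2]#[N+:9][O-:6].FC(F)(F)[N:4]=[CH2:8]>>FC(F)(F)[N:4]1[CH:2]=[N:9][O:6][CH2:8]1`?

The trifluoromethyl group stands on N4, the imine nitrogen, and C8 at the other end of its double bond is a methylene end with two hydrogens. In the other molecule C2 carries one hydrogen, and its triple bond runs to N9, which bears the formal positive charge. O6, bonded to N9, bears the formal negative charge.

As drawn, from left to right, this step is a 1,3-dipolar cycloaddition of a nitrile oxide to an imine.

Which bonds are new in the product? Two bonds form: C2-N4 joins the terminal carbon of the nitrile oxide to the imine nitrogen, and O6-C8 joins its oxygen to the methylene carbon.

Which drawn multiple bonds change? C2-N9 drops to a double bond, and N4-C8 drops to a single bond.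

What is the drawn product? An uncharged ring, closed through N4, C2, N9, O6 and C8 in that sequence.

As its zero a barrier has the separated molecules; the geometries are those optimised in the gas phase, and a solvent model enters by single-point energies on them; one level serves throughout, B3LYP-D3(BJ)/def2-SVP, and the energies are electronic. The barrier of this step is 8.7 kcal/mol in the gas phase, 11.5 kcal/mol in a conductor-like polarizable continuum model of acetonitrile, a shift of +2.8 kcal/mol with the change of medium.

In the class as counted, 73 steps, the shift of the barrier has +2.2 kcal/mol as its median and +0.6 kcal/mol to +3.2 kcal/mol as the span of eight in ten; this step is one of the counted; it lies within that span.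

For a further step that belongs to this class, the barrier in the conductor-like model of acetonitrile is estimated as the one in the gas phase plus 2.2 kcal/mol; the margin that goes with the estimate is 1.6 kcal/mol, the span's greatest distance from the median; that margin is on the change of medium alone; more than half of the median shift is margin here (1.6 kcal/mol of 2.2 kcal/mol): the direction carries to a further step, the size much less so. On the present step 8.7 kcal/mol plus 2.2 kcal/mol comes out at 10.9 kcal/mol; in the conductor-like model of acetonitrile the calculation finds 11.5 kcal/mol, a distance of 0.6 kcal/mol, inside the margin; had nothing been added, 2.8 kcal/mol would lie between the two.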